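To be made from `Br[c:8]1[cH:9][cH:1]o[cH:6]1` and `FC(F)[CH:4]=[O:3]`: the carbon-carbon bond C1-C4 and the carbon-oxygen bond C6-O3, as drawn in `Br[c:8]1[cH:9][cH:1]o[cH:6]1.FC(F)[CH:4]=[O:3]>>FC(F)[C@@H:4]1[C@@H:1]2O[C@@H:6]([C:8](Br)=[CH:9]2)[O:3]1`. The drawing shows no bond breaking outright. In the same step C4-O3 drops to a single bond, C1-C9 and C8-C6 drop to single bonds, and C9-C8 rises to a double bond.

Is that the sole pairing of these atoms? Look at the ring before answering. C6 is joined to C8, which bears the bromine, and C1 is joined to C9, which bears a hydrogen. The two ring carbons that take up the new bonds have different neighbours. The second pairing is drawn in `Br[c:8]1[cH:9][cH:1]o[cH:6]1.FC(F)[CH:4]=[O:3]>>FC(F)[C@H:4]1[C@H:6]2O[C@H:1]([CH:9]=[C:8]2Br)[O:3]1`, where C6-C4 and C1-O3 form. Paths with the pairing drawn at the start go by the name para, those with the second by the name meta.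

A sceptic has a further distinction to keep apart, for each pairing comes in an exo and an endo form. That makes four paths with four products: exo para `FC(F)[C@H]1O[C@H]2O[C@@H]1C=C2Br`, exo meta `FC(F)[C@@H]1O[C@H]2C=C(Br)[C@@H]1O2`, endo para `FC(F)[C@H]1O[C@@H]2O[C@H]1C=C2Br` and endo meta `FC(F)[C@H]1O[C@H]2C=C(Br)[C@@H]1O2`. On all four, the reacting atoms form a ring of six atoms at the transition state.

What has to be known before anything can be said about these paths? Some definitions come before any measure of bond change. By bond order is meant the Wiberg bond order in the IAO basis, by charge the IAO charge, at B3LYP-D3(BJ)/def2-SVP. With those in hand, the questions are plain. How far have the two new bonds come at each transition state? How high does each transition state stand? Can the four heights be told apart at all?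

Take the exo para path. There the two forming bonds have made 49% of their change in bond order on average at the transition state of the exo para path, and the structure shows a synchronicity of 0.78 at the transition state of the exo para path. Its height needs a common zero for all four paths. Here the level is ωB97M-V/def2-TZVP//B3LYP-D3(BJ)/def2-SVP in the gas phase, energies are told in electronic energy and a barrier is measured from the separated molecules, save where something else is named. The calculation gives a barrier on the exo para path of 18.5 kcal/mol in electronic energy above the separated molecules at ωB97M-V/def2-TZVP//B3LYP-D3(BJ)/def2-SVP in the gas phase.

Does the second pairing look any different in its exo form? For the exo meta path, the two forming bonds have made 50% of their change in bond order on average at the transition state of the exo meta path, and the structure shows a synchronicity of 0.73 at the transition state of the exo meta path. Its height comes out as a barrier on the exo meta path of 16.9 kcal/mol in electronic energy above the separated molecules at ωB97M-V/def2-TZVP//B3LYP-D3(BJ)/def2-SVP in the gas phase.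

Now the endo forms, beginning with the para pairing. For this path, the two forming bonds have made 50% of their change in bond order on average at the transition state of the endo para path, and the structure shows a synchronicity of 0.78 at the transition state of the endo para path. The optimised structure stands at a barrier on the endo para path of 17.9 kcal/mol in electronic energy above the separated molecules at ωB97M-V/def2-TZVP//B3LYP-D3(BJ)/def2-SVP in the gas phase.

The endo meta path remains. Here the two forming bonds have made 50% of their change in bond order on average at the transition state of the endo meta path, and the structure shows a synchronicity of 0.75 at the transition state of the endo meta path. Its height is a barrier on the endo meta path of 17.3 kcal/mol in electronic energy above the separated molecules at ωB97M-V/def2-TZVP//B3LYP-D3(BJ)/def2-SVP in the gas phase.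

Can these heights carry a verdict? The series covers a range of 1.6 kcal/mol between the lowest and the highest value of the barrier in electronic energy above the separated molecules at ωB97M-V/def2-TZVP//B3LYP-D3(BJ)/def2-SVP in the gas phase in the series. Set the two meta paths side by side: the barrier in electronic energy above the separated molecules at ωB97M-V/def2-TZVP//B3LYP-D3(BJ)/def2-SVP in the gas phase of the endo meta path and that of the exo meta path lie 0.4 kcal/mol apart, which counts as about the same. Can a winner be named between them? The exo meta path and the endo meta path lie too close to name a winner.

What of the exo pair? Here going from the exo meta path to the exo para path raises the barrier in electronic energy above the separated molecules at ωB97M-V/def2-TZVP//B3LYP-D3(BJ)/def2-SVP in the gas phase by 1.6 kcal/mol, from 16.9 kcal/mol to 18.5 kcal/mol. And the two paths that differ in both name and form? For these, the barrier in electronic energy above the separated molecules at ωB97M-V/def2-TZVP//B3LYP-D3(BJ)/def2-SVP in the gas phase on the endo meta path, 17.3 kcal/mol, is lower than that on the exo para path, 18.5 kcal/mol. The endo para path needs its own comparison: the barrier in electronic energy above the separated molecules at ωB97M-V/def2-TZVP//B3LYP-D3(BJ)/def2-SVP in the gas phase on the endo para path, 17.9 kcal/mol, and that on the exo para path, 18.5 kcal/mol, are about the same.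

What separates the transition states themselves? Which of the two new bonds has come further on each path? On the para side, C1-C4 is further along than C6-O3 at the transition state of the exo para path. In its endo form, at the transition state of the endo para path, C6-O3 is less advanced than C1-C4. On the meta side, at the transition state of the exo meta path, C6-C4 is further along than C1-O3. In its endo form, C6-C4 is further along than C1-O3 at the transition state of the endo meta path.

Where along the path do these structures stand? The transition state is central in all four paths.

What do the two ring carbons carry in the exo pair? The exo para structure has C1 with a charge of 0.03 e at the transition state of the exo para path and C6 with a charge of 0.17 e. The exo meta structure has C6 with a charge of 0.03 e at the transition state of the exo meta path and C1 with a charge of 0.18 e.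

What of the far end of each path, the products? In rising order of the reaction energy in electronic energy between the separate, relaxed molecules of the two sides at ωB97M-V/def2-TZVP//B3LYP-D3(BJ)/def2-SVP in the gas phase: the exo meta path, -7.0 kcal/mol, and the exo para path, -6.8 kcal/mol, and the endo meta path, -6.0 kcal/mol, and the endo para path, -6.0 kcal/mol, about the same.

One doubt is left: how much of the barrier picture hangs on the method? The exo meta path shows a barrier on the exo meta path of 14.3 kcal/mol in electronic energy above the separated molecules at B3LYP-D3(BJ)/def2-SVP in the gas phase. The endo meta path shows a barrier on the endo meta path of 14.6 kcal/mol in electronic energy above the separated molecules at B3LYP-D3(BJ)/def2-SVP in the gas phase. The endo para path shows a barrier on the endo para path of 15.7 kcal/mol in electronic energy above the separated molecules at B3LYP-D3(BJ)/def2-SVP in the gas phase. The exo para path shows a barrier on the exo para path of 16.2 kcal/mol in electronic energy above the separated molecules at B3LYP-D3(BJ)/def2-SVP in the gas phase.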